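The first thought on seeing `O=c1o[cH:3][cH:7][cH:1][c:2]1C(F)(F)F.CO[C:5]#[CH:9]>>CO[C:5]1=[CH:9][C@H:3]2OC(=O)[C@:2]1(C(F)(F)F)[CH:1]=[CH:7]2` goes to the ring on the left, which carries a carbonyl group and a trifluoromethyl group. The step drawn here, read from left to right, is a Diels-Alder reaction of a 2-pyrone with an alkyne. Partner A is `O=c1o[cH:3][cH:7][cH:1][c:2]1C(F)(F)F`, which bears C1, C2, C3 and C7, and partner B is `[CH:9]#[C:5]OC`, which bears C5 and C9.

Reading the labels, C2 bears the trifluoromethyl group and C3 sits next to the ring oxygen, with C1 and C7 lying between them along the ring. C5 bears the methoxy group and C9 bears one hydrogen. C2-C5 and C3-C9 are the two new bonds, and the ester group ends up as a bridge between C2 and C3. In the product C1-C7 is drawn as a double bond, C2-C1 and C7-C3 are drawn as single bonds, and the triple bond C5-C9 has become a double bond.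

The forecaster reasoned that the ring carbonyl and the trifluoromethyl group would leave the ring short of electrons. It reasoned that the methoxy group would polarise the triple bond and make C9 the electron-rich end. The forecaster expected charge to pass from the alkyne into the ring, and it concluded that C9 should pair with C3. Two costs were expected for the barrier: a triple bond should add less readily than a double bond, and the ring should give up stabilisation as it reacts. The forecaster thought the groups on the two partners would narrow the orbital gap, and it judged that this should pay back part of those costs. The forecaster inferred one estimate for the barrier from that balance. The forecaster reasoned that C3-C9 should be the tighter of the two bonds at the saddle point, since charge transfer would begin there. It expected C2-C5 to stay clearly longer. The forecaster concluded that the transition state as a whole should be central.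

Now the energies of the step. What follows is electronic energy at ωB97M-V/def2-TZVP on geometries from B3LYP-D3(BJ)/def2-SVP in the gas phase wherever nothing else is named, with each barrier counted from the separated molecules. For the whole change from the two molecules to the bicyclic product, the calculation gives a -48.6 kcal/mol reaction energy in electronic energy between the separate, relaxed molecules of the two sides at ωB97M-V/def2-TZVP//B3LYP-D3(BJ)/def2-SVP in the gas phase.

How high is the climb on the way there? The barrier in electronic energy above the separated molecules in the gas phase, always with the saddle point and the minima on both sides as optimised at B3LYP-D3(BJ)/def2-SVP, comes to 14.2 kcal/mol at B3LYP-D3(BJ)/def2-SVP, 16.7 kcal/mol at M06-2X/6-31G(d), 21.2 kcal/mol at M06-2X/def2-TZVP, 12.2 kcal/mol at PBE0-D3(BJ)/def2-SVP and 20.7 kcal/mol at ωB97M-V/def2-TZVP. The blind forecast of 22.0 kcal/mol for the barrier in electronic energy above the separated molecules at ωB97M-V/def2-TZVP//B3LYP-D3(BJ)/def2-SVP in the gas phase was 1.3 kcal/mol too high, which counts as a hit.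

To reach the saddle point both partners give up their relaxed shapes, and the electronic distortion energy of partner B at B3LYP-D3(BJ)/def2-SVP in the gas phase, 11.4 kcal/mol, is smaller than that of partner A, 23.1 kcal/mol. Set against that cost stands an electronic interaction energy of -20.4 kcal/mol between the two distorted partners at the transition state at B3LYP-D3(BJ)/def2-SVP in the gas phase.

The saddle point itself is a true one, with a single imaginary frequency of 446i cm-1. Its optimised structure has C3-C9 measuring 1.90 Å at the transition state. The forecast of 2.05 Å for C3-C9 was 0.15 Å too long, which counts as a hit. The second new bond comes out with C2-C5 measuring 2.86 Å. The forecast of 2.55 Å for C2-C5 was 0.31 Å too short. For comparison, the finished molecule has C2-C5 measuring 1.54 Å at the product end of the path and C3-C9 measuring 1.51 Å. In the motion across the saddle point, of the stretching of the two forming bonds in the imaginary mode, C3-C9 makes up 83%.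

How far has each bond come at that point? By bond order is meant the Wiberg bond order in the IAO basis, by charge the IAO charge, at B3LYP-D3(BJ)/def2-SVP. The bond order of C2-C5 at the transition state, 0.13, is smaller than that of C3-C9, 0.52. Around the ring the structure shows a C1-C7 bond order of 1.47 at the transition state, a C2-C1 bond order of 1.39 and a C7-C3 bond order of 1.25. The alkyne carbons stand at a C5-C9 bond order of 2.26.

Along the whole route, the path runs in one stage. Along the path C3-C9 changes before C2-C5. In numbers, C3-C9 has made 52% of its change in bond order at the transition state, and C2-C5 has made 13% of its change in bond order. The two forming bonds have made 33% of their change in bond order on average. The blind forecast that the transition state would be central does not hold: this is an early transition state.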